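`C/[N:9]=[N+:1](\C)[N-:3]C.FC(F)(F)[C:4]#[CH:2]>>C[N:9]1[N:1](C)[N:3](C)[C:4](C(F)(F)F)=[CH:2]1`

`COC(=O)[N-:3]/[N+:1](C)=[N:9]/C.FC(F)(F)[C:4]#[CH:2]>>COC(=O)[N:3]1[N:1](C)[N:9](C)[CH:2]=[C:4]1C(F)(F)F`

The two reactions drawn here belong to one class: read from left to right, each is a 1,3-dipolar cycloaddition of an azimine to an alkyne.

The methyl member and the methoxycarbonyl member share one alkyne, a terminal one: C2 carries a hydrogen atom and C4 carries a trifluoromethyl group. They also share the core of the azimine, an open chain of three nitrogen atoms in the order N9, N1, N3. N9 bears a methyl group and is doubly bonded to N1. N1 bears a methyl group and a positive formal charge. N3, singly bonded to N1, stands at the other end of the chain with a negative formal charge.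

In both reactions two bonds form, N9-C2 and N3-C4, and each joins one end of the nitrogen chain to one alkyne carbon. No bond breaks as drawn. N9-N1 drops to a single bond, and the triple bond C2-C4 drops to a double bond.

The one group that is changed sits on N3, an atom that gains a bond: a methyl group in the methyl member, and in the methoxycarbonyl member a methoxycarbonyl group attached through its carbonyl carbon.

Each product is a five-membered ring with no formal charges, holding three nitrogen atoms in a row and one carbon-carbon double bond. The methyl member gives a ring with a methyl group on each nitrogen; the methoxycarbonyl member gives a ring with its methoxycarbonyl group on N3 and methyl groups on N1 and N9.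

One set of geometries, from B3LYP-D3(BJ)/def2-SVP, serves both kinds of energy, and the harmonic frequencies come from there too; gaps of 1.0 kcal/mol or less are left uncalled; the level and the medium stay the same throughout: B3LYP-D3(BJ)/def2-SVP, in the gas phase; for either member a barrier is the height above the separated molecules; a zero-point-corrected energy holds the electronic energy and the zero-point energy of the harmonic vibrations.

The methyl member's barrier stands at 14.3 kcal/mol and the methoxycarbonyl member's at 3.8 kcal/mol in electronic energy, a gap of 10.5 kcal/mol with the methoxycarbonyl member as the lower.

In the zero-point-corrected energy, the methyl member has a barrier of 15.0 kcal/mol and the methoxycarbonyl member one of 4.8 kcal/mol; between the two lies a gap of 10.2 kcal/mol, the methoxycarbonyl member being the lower.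

The methyl member's barrier moves by +0.7 kcal/mol from electronic energy to the zero-point-corrected energy, the methoxycarbonyl member's by +1.0 kcal/mol; the methoxycarbonyl member's barrier less the methyl member's makes a gap of -10.5 kcal/mol before the change and of -10.2 kcal/mol after, a move of 0.3 kcal/mol.

With 532 pairs of 359 reactions of this class counted, the median size of a barrier's move is 0.9 kcal/mol, that of a gap's move 0.2 kcal/mol; 0.3 kcal/mol or less is the move of eight gaps in ten; among the 355 pairs with a called gap in electronic energy the order is the same in the zero-point-corrected energy for 342, the other way round for none and too close to call for 13; the count takes in this pair too.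

For a further pair of this class, the gap in electronic energy stands for the gap in the zero-point-corrected energy, give or take 0.3 kcal/mol in eight cases of ten; the barriers themselves move at least twice as far: 0.9 kcal/mol in the median against 0.2 kcal/mol; how true the harmonic treatment is lies outside these numbers.

Here the gap moves by 0.3 kcal/mol, which is within the allowance of 0.3 kcal/mol; the order of the two holds, with the methoxycarbonyl member the lower in electronic energy as in the zero-point-corrected energy.

How often such an estimate holds was counted on some computed cases of the class; for further cases it may hold less often.

Outside that comparison, on the same geometries, the more reliable ωB97M-V/def2-TZVP gives electronic barriers of 19.2 kcal/mol for the methyl member and 10.8 kcal/mol for the methoxycarbonyl member.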